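Two bonds have to be made and two double bonds have to give up their second bond in `C/[N:1]=[N+:3](\C)[N-:6]C1CC1.C1C[CH:7]=[CH:8]O1>>C[N:1]1[N:3](C)[N:6](C2CC2)[C@@H:8]2OCC[C@H:7]12`: N1-C7 forms, N6-C8 forms, N1-N3 drops to a single bond and C7-C8 drops to a single bond. Start with the molecule on the left as drawn. It is an open chain of three nitrogens. N1 carries a methyl group and is joined by a double bond to N3, which carries the second methyl group and the formal positive charge. N3 is joined by a single bond to N6, which carries the formal negative charge and the cyclopropyl group. The two ends of the chain are N1 and N6, and these are the atoms that take up new partners. The other molecule is a five-membered ring of four carbons and one oxygen, with its one double bond between C7 and C8. C8 is bonded directly to the ring oxygen, and C7 is bonded to a methylene carbon of the ring. Reading across the arrow, N1 is joined to C7 and N6 is joined to C8, so each new bond links a nitrogen to a carbon. The product as drawn bears no formal charge, and each of its three nitrogens has three single bonds. Its new ring has five members, N1, N3, N6, C8 and C7, and this ring shares C7-C8 with the oxygen ring, so the product is a fused pair of five-membered rings. The cyclopropyl group stands on N6 on both sides of the arrow, and C7 and C8 are stereocentres in the product as drawn. At the saddle point of this step the reacting atoms form a ring of five atoms, and the transition state is endo. No structure was relaxed in a solvent: each number there rests on single points at the gas-phase geometries and is set against the gas phase; energies are electronic, at B3LYP-D3(BJ)/def2-SVP, the barrier counted from the complex of the two partners; 0.5 kcal/mol or less counts as about the same. For this addition the calculation finds a barrier of 23.2 kcal/mol in the gas phase. In acetonitrile the conductor-like model raises the barrier by 0.3 kcal/mol and SMD raises it by 0.5 kcal/mol: both count as about the same as in the gas phase. In toluene the conductor-like model raises the barrier by 0.2 kcal/mol and SMD raises it by 0.2 kcal/mol: both count as about the same as in the gas phase. Acetonitrile and toluene leave the barrier about where the other does, 0.1 kcal/mol apart, both in the conductor-like model. By charge is meant the IAO charge. The labelled atoms are the three chain nitrogens N1, N3 and N6 and the two ring carbons C7 and C8, and at them N1-C7 forms, N6-C8 forms, N1-N3 drops to a single bond and C7-C8 drops to a single bond, while N3-N6 is drawn as a single bond on both sides. Signs aside, the labelled atoms bear 0.32 e less charge at the transition state than at the reactant end of the path. Take 100 steps computed alike whose labelled atoms bear over 0.10 e less charge, signs aside, at the transition state: acetonitrile in the conductor-like model lowers the barrier in 31 of them, leaves it about the same in 35 and raises it in 34; this step is among the 35 with about the same barrier; in SMD acetonitrile leaves this step's barrier about the same.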